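`COC(=O)[N:3]=[N+:7]=[N-:2].c1ccc(C[C:6]#[CH:4])nc1`

Notes to self on this step, starting from the drawing. N3 is the azide nitrogen that carries the ester group, N7 is the middle nitrogen of the azide with the formal plus charge, and N2 is the free end with the formal minus charge. On the alkyne, C4 is the terminal carbon and keeps its hydrogen. C6 is the inner carbon and bears a methylene group, which leads on to a pyridine ring, attached at the ring carbon next to the ring nitrogen.

The reaction as drawn: `COC(=O)[N:3]=[N+:7]=[N-:2].c1ccc(C[C:6]#[CH:4])nc1>>COC(=O)[n:3]1[n:7][n:2][c:6](Cc2ccccn2)[cH:4]1`.

The step drawn here, read from left to right, is a 1,3-dipolar cycloaddition of an azide to an alkyne.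

Two bonds form, N3-C4 and N2-C6, and no bond breaks as drawn. They tie the two outer nitrogens of the azide to the two alkyne carbons. The product holds a five-membered ring with three nitrogens and two carbons. The ester group stays on N3, the methylene group stays on C6, and N7 sits in the ring between N3 and N2. C4-C6 is drawn as a triple bond in the alkyne and as a ring bond in the product. Neither new bond touches the pyridine ring.

From here on, energies are given in electronic energy at B3LYP-D3(BJ)/def2-SVP in the gas phase and a barrier is counted from the complex of the two partners, unless something else is named. Also, by bond order is meant the Wiberg bond order in the IAO basis.

Now along the path. Watching N3-C4 and N2-C6, at 2% of the stretch of the path in which the bonds change, the electronic energy at B3LYP-D3(BJ)/def2-SVP in the gas phase is 17.8 kcal/mol above the complex of the two partners, with N3-C4 at 2.43 Å (bond order 0.07), N2-C6 at 2.60 Å (0.06).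

Where does the transition state lie? 34% of the stretch of the path in which the bonds change lies before the transition state.

How high does it stand? The calculation gives a barrier of 23.2 kcal/mol at B3LYP-D3(BJ)/def2-SVP in the gas phase, in electronic energy, above the complex of the two partners. Right beside that goes a barrier of 27.7 kcal/mol at ωB97M-V/def2-TZVP//B3LYP-D3(BJ)/def2-SVP in the gas phase, in electronic energy, above the complex of the two partners.

How far have the bond changes come at that saddle point? Judged by how far the bond changes have come at the transition state, 23% on average (under 40% early, over 60% late), the transition state is early; the per cent of the stretch says where it lies on the way, which is another measure.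

For the profile as a whole, the path has a single stage.

Back on N3-C4 and N2-C6 for the last look, at 99% of the stretch of the path in which the bonds change, the electronic energy at B3LYP-D3(BJ)/def2-SVP in the gas phase is 33.5 kcal/mol below the complex of the two partners, with N3-C4 at 1.48 Å (bond order 1.12), N2-C6 at 1.41 Å (1.21). The point at 99% of that stretch is not the path's end: its energy stands 25.7 kcal/mol above the minimum at the product end of the path. The step as a whole carries a -59.2 kcal/mol reaction energy at B3LYP-D3(BJ)/def2-SVP in the gas phase, in electronic energy, between the minima at the two ends of the path.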